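Look at `C1CN(CC1)C1[CH2:1][N:6]([CH2:7]1)[C:4](=[O:2])[NH:5][c:3]1cc(Oc2ccc(cc2)NC(=O)c2c(=O)n(-c3ccc(F)cc3)c(=O)n(C(C)C)c2)ncn1`, compound P, and start at its pyrrolidine end. The pyrrolidine nitrogen is bonded to an azetidine ring, at the ring carbon between C1 and C7. Those carbons lead round to the ring nitrogen N6, and N6 is bonded to the carbonyl carbon C4, which also carries O2 and N5. Past N5 trail the pyrimidine, the ether oxygen, a benzene ring and a pyrimidinedione with its isopropyl and fluorophenyl groups. Now take `[N:10]([CH3:8])([C:12](/N=c1/sc(cn1-c1cccc(C(F)(F)F)c1)C)=[O:9])[CH3:11]`, compound Q, and walk in from its trifluoromethylphenyl end. That ring hangs on the nitrogen of a methyl-bearing thiazoline ring. The ring carbon between that nitrogen and the sulfur has a double bond out to a further nitrogen, which is bonded to the carbonyl carbon C12. C12 carries O9 and N10, and N10 holds the methyl groups C8 and C11.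

What kind of step do you watch? In each the step is a rotation around the bond from carbon to nitrogen in a urea. Where do the geometries come from? Both energies and geometries come from a neural network potential named OrbMol v2. At the moving part, each drawing joins a carbonyl carbon to a nitrogen holding a pair of carbons. The pairs part company: C1 and C7 belong to the azetidine ring, while C8 and C11 are separate methyl groups. Beyond C4, N5 carries a hydrogen and the pyrimidine, while the nitrogen beyond C12 has its double bond to the thiazoline ring. These molecules differ in more than the groups beside the axis.

Take compound P first, holding the carbonyl still in your mind while the azetidine ring turns. C7 and C1 of compound P are alike in the drawing, so any gap between the ends comes from the shape of the rest. The side of O2 of compound P is held by C7 at the outset and by C1 at the finish. How does the exchange run? The dihedral angle O2-C4-N6-C1 of compound P is about 145° at the outset, 51° at the top and about -20° at the finish, and at the top the dihedral angle O2-C4-N6-C7 of compound P comes to -51°; it is about 20° at the outset and about -145° at the finish. At the top C7 and C1 of compound P straddle the carbonyl plane and lean toward O2. What does the moving bond do? C4-N6 of compound P is 1.37 Å at the outset, 1.43 Å at the top and 1.37 Å at the finish. And the nitrogen at its end? The angle sum at N6 of compound P reads about 320° at the top, against 344° at the outset and 344° at the finish. Now look at the carbonyl carbon's other bonds. At the top C4-O2 of compound P comes to 1.21 Å; it is 1.22 Å at the outset and 1.22 Å at the finish. C4-N5 of compound P reads 1.37 Å at the top, against 1.39 Å at the outset and 1.39 Å at the finish. The departure from flat about N5-C4 of compound P keeps the value about 0° from start to end.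

What does the trip cost? The scale is gas-phase electronic energy, from the starting minimum. You climb to a saddle point 8.9 kcal/mol above the start for compound P. One starting conformer of each molecule was followed. The end of compound P lies at 0.0 kcal/mol against the start, which counts as level. What stands behind these figures? The potential was trained to match ωB97M-V with def2-TZVPD.

Same exercise for compound Q: hold O9 still and turn N10 with its methyl groups. C8 and C11 of compound Q are alike in the drawing, so any gap between the ends comes from the shape of the rest. C8 and C11 of compound Q trade places: C8 is on the side of O9 at the outset, C11 at the finish. At the outset C12-N10 of compound Q is 1.36 Å, at the top 1.44 Å, at the finish 1.36 Å. You reach a saddle point 17.1 kcal/mol above the start for compound Q. The end minus the start of compound Q is 0.2 kcal/mol, too little to call one the lower. A single transition state was found for each molecule, and others may exist. Which of the pair asks more of you? The barrier of compound Q is 8.2 kcal/mol higher than that of compound P.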